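Which bonds change when this nitrone meets this nitrile, and what sits on the atoms that react?

Let us take the drawing atom by atom. The nitrone `C=C/[CH:6]=[N+:7](/C)[O-:4]` carries a vinyl group and a hydrogen on C6 and a methyl group on N7. N7 bears a formal positive charge, and O4, bonded to it, bears a formal negative charge. The nitrile `CCS(=O)(=O)[C:5]#[N:1]` has an ethylsulfonyl group on C5, joined through sulfur, and N1 stands at its end with no substituent. The product is `C=C[C@H:6]1[N:7](C)[O:4][C:5](S(=O)(=O)CC)=[N:1]1`. The step drawn here, read from left to right, is a 1,3-dipolar cycloaddition of a nitrone to a nitrile.

On the product side, one molecule replaces the two, and it holds a ring of five atoms: C6, N7, O4, C5 and N1. Two bonds are new, C6-N1 and O4-C5. C6-N7 drops to a single bond. N1-C5, a triple bond in the nitrile, is a double bond in the ring. No atom has left a partner it held on the left. The formal charges on N7 and O4 are gone. C6 is now a stereocentre, with the vinyl group, a hydrogen, N7 and N1 around it.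

All energies are electronic energies in the gas phase; reaction energies are differences between the separate, relaxed molecules of the two sides; only the level of the energy changes: the geometries are those of B3LYP-D3(BJ)/def2-SVP. At M06-2X/def2-TZVP this step's reaction energy is -26.8 kcal/mol; at ωB97M-V/def2-TZVP it is -29.3 kcal/mol: the reaction energy shifts by -2.5 kcal/mol. For this class (67 counted steps), the median shift is -1.9 kcal/mol, with eight of ten between -2.5 kcal/mol and -1.3 kcal/mol; among those counted, this step lies at the lower end of that span. On a further step of the class, the class's rule gives its reaction energy at ωB97M-V/def2-TZVP as the one at M06-2X/def2-TZVP less 1.9 kcal/mol; the margin is 0.6 kcal/mol, as far as that span reaches from the median; such a margin covers the move from one level to the other and says nothing of the error left at the second. Applied to this step, the rule turns -26.8 kcal/mol into -28.7 kcal/mol (less 1.9 kcal/mol), where ωB97M-V/def2-TZVP gives -29.3 kcal/mol, a gap of 0.6 kcal/mol, inside the margin.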